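Notes for later. On seeing the structures, the forecaster thought that charges separated on atoms bonded to the same carbon would be very poorly stabilised.

The reaction as drawn: `CCC[NH2+:8][C@](OCC(F)(F)F)([C@@H]1N2C(=O)[C@@H](NC(=O)c3c(-c4ccccc4Cl)noc3C)[C@H]2[S@@+]([O-])C1(C)C)[O-:6].c1cc[nH:7][c:9](=[O:4])c1>>CCC[NH:8][C@](OCC(F)(F)F)([C@@H]1N2C(=O)[C@@H](NC(=O)c3c(-c4ccccc4Cl)noc3C)[C@H]2[S@@+]([O-])C1(C)C)[OH:6].c1[n:7][c:9]([OH:4])ccc1`

Reading the left side: O6 and N8 are both bonded to the same carbon of the substrate. N8 bears a formal positive charge and carries H8, while O6 bears a formal negative charge. The pyridone is a six-membered ring, with H7 on N7 and O4 on C9. Reading the right side: O6 carries the former H7 and O4 carries the former H8, and N8 and O6 are both formally neutral. Two bonds form, O6-H7 and H8-O4. Two bonds break, N8-H8 and N7-H7.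

As drawn, the step is a proton relay via 2-pyridone which converts a zwitterionic tetrahedral adduct into the neutral form.

Back to the forecaster. It reasoned that the alkoxide at O6 would be a strong base and the ammonium at N8 a strong acid. The forecaster expected a concerted but clearly asynchronous motion. H7 should move first because the alkoxide would pull hard on it. That should leave a more basic O4, which would then readily take H8 from N8. The forecaster concluded that the highest point should come early with respect to H8. It pictured N8-H8 as only modestly stretched. It pictured the new contact between H8 and O4 as long, though much tighter than a normal weak contact. For the energy, the forecaster reasoned that the barrier would mainly reflect two things: shortening the weak contacts between the partners and beginning to move H7 off N7. The substrate was thought to sit in a shallow well.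

Now the calculation.

Behind both energies and geometries stands a neural network potential, OrbMol v2.

For all the energies below, the measure is gas-phase electronic energy, from the path's first minimum; at the reactant end the molecules lie together as one complex.

How high is the barrier? This step has a barrier that comes to 4.6 kcal/mol. The blind guess of 3.0 kcal/mol for the barrier lies 1.6 kcal/mol under the calculated value. One conformer and arrangement of the partners was followed, and a lower one is not ruled out.

Next comes a reaction energy that comes to -2.9 kcal/mol between the two end minima, where the products remain together as one complex.

Then the geometry around H7. The reactant has N7-H7 at 1.05 Å at the start of the path, and the saddle point has N7-H7 at 1.35 Å in the transition structure. On the oxygen side of H7, the product has O6-H7 at 0.99 Å in the path's last minimum, and the saddle point has O6-H7 measuring 1.15 Å in the transition state.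

GFN2-xTB provided the Wiberg bond orders.

For the two bonds at H7, the saddle point has N7-H7 with a bond order of 0.36 in the transition state and O6-H7 with a bond order of 0.50. In the pyridone, the optimised structure has O4-C9 with a bond order of 1.36.

Now H8, on the nitrogen side. The saddle point shows N8-H8 with a bond order of 0.66. The reactant has N8-H8 at 1.04 Å at the reactant end of the path, and the saddle point has N8-H8 at 1.12 Å at the saddle. The guess of 1.15 Å for N8-H8 is 0.03 Å longer than the calculated value.

Then the oxygen side of H8. The saddle point shows H8-O4 with a bond order of 0.22. The product has H8-O4 at 1.00 Å at the end of the path, and the saddle point has H8-O4 of length 1.44 Å in the transition structure. The forecast of 1.45 Å for H8-O4 is 0.01 Å longer than the calculated value. The potential approximates ωB97M-V with def2-TZVPD. To match DFT on steps of this kind, the energy of the saddle point was lowered by three tenths of a kcal/mol. Electronic energies include no zero-point energy, and a hydrogen moves in this step.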